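Seeing `[H]/[N:2]=[CH:6]/[C:7](C)=[CH:9]/C.O[CH3:5]>>C[CH:9](/[C:7](C)=[CH:6]\[NH2:2])[CH2:5]O`, the forecaster thought of a hydrogen and a carbon of methanol adding in one motion across the two ends of a conjugated azadiene.

Which atoms take part? Partner A is `[CH3:5]O`, which bears H5 and C5, and partner B is `[H]/[N:2]=[CH:6]/[C:7](C)=[CH:9]/C`, which bears N2, C6, C7 and C9. C9-C5 forms and N2-H5 forms, while C5-H5 breaks. N2-C6 drops to a single bond, C9-C7 drops to a single bond, and C7-C6 rises to a double bond. The atoms N2, C6, C7, C9, C5 and H5 make up the ring of six atoms at the transition state.

What would such a step cost? The forecaster reasoned that the hydroxyl group would make the bond from C5 to H5 somewhat hydridic. It took that polarity to suit a C9 made electron poor by conjugation with the imine, but this match is probably mistaken, since H5 goes to the nitrogen and not to C9. The forecaster judged a saturated carbon-hydrogen bond to be a poor donor all the same. It reasoned that a strong bond would have to break in the same motion in which only a weak, long carbon-carbon contact forms. The forecaster concluded that the step would demand a great deal of energy.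

What would the transition state look like? The forecaster expected hydrogen transfer to nitrogen to lead the process, with the breaking bond from C5 to H5 well stretched. The forming bond from C9 to C5 should still be long, since carbon-carbon bond formation was expected to trail. The forecaster pictured bond breaking as advanced and bond forming as incomplete. It concluded that the transition state would be central.

How high is the step in the calculation? Barriers are counted from the complex of the two partners; unless something else is named they are given in electronic energy, in the gas phase, at ωB97M-V/def2-TZVP//B3LYP-D3(BJ)/def2-SVP. The path has a single stage, and it carries a -19.8 kcal/mol reaction energy in electronic energy between the minima at the two ends of the path at ωB97M-V/def2-TZVP//B3LYP-D3(BJ)/def2-SVP in the gas phase. The climb comes to a barrier in electronic energy above the complex of the two partners at ωB97M-V/def2-TZVP//B3LYP-D3(BJ)/def2-SVP in the gas phase that comes to 50.3 kcal/mol. The blind forecast of 44.0 kcal/mol for the barrier in electronic energy above the complex of the two partners at ωB97M-V/def2-TZVP//B3LYP-D3(BJ)/def2-SVP in the gas phase lies 6.3 kcal/mol under the calculated value.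

Where does the cost fall? The electronic distortion energy of partner A at B3LYP-D3(BJ)/def2-SVP in the gas phase, 46.2 kcal/mol, is larger than that of partner B, 21.1 kcal/mol. Against this the calculation sets an electronic interaction energy of -25.5 kcal/mol between the two distorted partners at the transition state at B3LYP-D3(BJ)/def2-SVP in the gas phase.

Which pairing of frontier orbitals lies closer? The gap from the HOMO of partner B to the LUMO of partner A at B3LYP-D3(BJ)/def2-SVP, 7.9 eV, is larger than the gap from the HOMO of partner A to the LUMO of partner B at B3LYP-D3(BJ)/def2-SVP, 6.3 eV.

Now the breaking bond, for which the optimised structures have C5-H5 measuring 1.10 Å at the reactant end of the path and C5-H5 measuring 1.57 Å at the transition state. The forecast of 1.40 Å for C5-H5 is 0.17 Å shorter than the calculated value.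

The hydrogen's new bond to nitrogen shows N2-H5 measuring 1.17 Å and N2-H5 measuring 1.01 Å at the product end of the path.

The carbon-carbon bond comes next, with C9-C5 measuring 1.53 Å and C9-C5 measuring 2.42 Å at the transition state. The forecast of 2.20 Å for C9-C5 is 0.22 Å shorter than the calculated value.

How far have the bonds come? The bond orders are of Wiberg's kind, in the IAO basis and the charges are IAO charges, at B3LYP-D3(BJ)/def2-SVP. C5-H5 stands at 68% of its change in bond order at the transition state, and N2-H5 stands at 65% of its change in bond order. C9-C5 stands at 33% of its change in bond order. Along the chain from N2 to C9 the saddle point shows a bond order of 1.44 for N2-C6, a bond order of 1.37 for C7-C6 and a bond order of 1.43 for C9-C7. The three forming and breaking bonds have made 55% of their change in bond order on average, with a synchronicity of 0.80 at the transition state.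

Where on the path does this place the saddle point? The blind forecast that the transition state would be central holds: this is a central transition state.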